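`C[Si:8](C)(C)[C@@H:7]1[CH:2]=[CH:9][CH:3]=[C:6]1c1ccco1>>C[Si:8](C)(C)[C@:6]1(c2ccco2)[CH:7]=[CH:2][CH:9]=[CH:3]1`

`CCO[C:6]1=[CH:3][CH:9]=[CH:2][C@@H:7]1[Si:8](C)(C)C>>CCO[C@@:6]1([Si:8](C)(C)C)[CH:3]=[CH:9][CH:2]=[CH:7]1`

The two reactions drawn here belong to one class: read from left to right, each is a [1,5]-sigmatropic shift of a silyl group around a cyclopentadiene ring.

The single change between the two structures is the group on C6: the 2-furyl member carries a furan ring joined through its carbon next to the ring oxygen, and the ethoxy member carries an ethyl group joined through oxygen. Each reactant is a cyclopentadiene whose five ring atoms run C7, C2, C9, C3, C6 and back to C7. C7 is the saturated ring carbon; it bears one hydrogen and the trimethylsilyl group through Si8. C6 is a ring carbon of the C6-C3 double bond, and C2 and C9 share the other double bond. In both members Si8-C6 forms and Si8-C7 breaks. C7-C2 rises to a double bond and C3-C9 rises to a double bond, while C6-C3 drops to a single bond and C9-C2 drops to a single bond. The changed group stands directly on C6, an atom that gains a bond, and one ring bond from C7, the atom that loses one. Each product is a cyclopentadiene in which C6 is the saturated ring carbon, bearing the trimethylsilyl group and the changed group on the same atom.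

Which barrier is the lower is said only for gaps over 1.0 kcal/mol; electronic energy and the level B3LYP-D3(BJ)/def2-SVP hold for every barrier here; the geometries come from the gas phase for both media; both members' barriers are counted from the reactant at its lowest located minimum. In the gas phase the calculation gives 17.4 kcal/mol for the 2-furyl member and 22.7 kcal/mol for the ethoxy member, a gap of 5.3 kcal/mol with the 2-furyl member as the lower. For the 2-furyl member the barrier in a conductor-like polarizable continuum model of acetonitrile is 17.4 kcal/mol, for the ethoxy member it is 22.8 kcal/mol; the gap is 5.4 kcal/mol, and the lower barrier is the 2-furyl member's. Going from the gas phase to the conductor-like model of acetonitrile, the barrier of the 2-furyl member moves by 0.0 kcal/mol, that of the ethoxy member by +0.1 kcal/mol; the ethoxy member's barrier less the 2-furyl member's makes a gap of +5.3 kcal/mol before the change and of +5.4 kcal/mol after, a move of 0.1 kcal/mol. With 132 pairs of 107 reactions of this class counted, a gap moves by 0.2 kcal/mol in the median where a barrier moves by 0.1 kcal/mol (sizes alone), and by 0.5 kcal/mol or less in eight pairs of ten; 98 of the pairs have a gap that is called in the gas phase: in the conductor-like model of acetonitrile the order is kept in 95 of these, turned round in none and too close to call in 3; this pair is one of those counted. For a further pair of this class, the gap in the conductor-like model of acetonitrile is estimated as the gap in the gas phase, plus or minus 0.5 kcal/mol in eight cases of ten; a barrier by itself moves by 0.1 kcal/mol in the median, no further than a gap (0.2 kcal/mol); the 0.5 kcal/mol comes from the spread of the gaps' moves and holds nothing of the error of the continuum model. This pair's own move of the gap, 0.1 kcal/mol, lies within the 0.5 kcal/mol of eight in ten; the pair's order holds: the 2-furyl member has the lower barrier in the gas phase and in the conductor-like model of acetonitrile.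

How often such an estimate holds was counted on some computed cases of the class; for further cases it may hold less often.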